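On seeing `C[C@@H:7]([CH:6]=[CH2:2])[CH2:1][C:9](F)=[CH2:3]>>C/[CH:7]=[CH:6]/[CH2:2][CH2:3][C:9](F)=[CH2:1]`, one would first think of a chain of six carbons running from C2 to C3 that should reorganize as a whole. The step drawn here, read from left to right, is a Cope rearrangement. As drawn, C7 carries the methyl group and C9 carries the fluorine. C7-C1 breaks and C2-C3 forms. C2-C6 drops to a single bond, C6-C7 rises to a double bond, C9-C3 drops to a single bond and C1-C9 rises to a double bond.

The forecaster pictured the two three-carbon units in a boat, with their ends stacked over one another. The forecaster reasoned that this shape should suffer an eclipsing interaction between the central atoms C6 and C9. The boat should also lack the favourable orbital phase relationship of the chair. A barrier well above that of a chair should result for a simple hydrocarbon framework, and the substituents should nudge it only somewhat. The forecaster reasoned that the methyl group on C7 should weaken the breaking bond slightly. That group was thought to encourage a more allyl-like transition state on that side, so C7-C1 should stand noticeably longer than C2-C3. The forecaster judged that the fluorine on C9 should act mainly through an inductive pull, with a small effect on the barrier. The forecaster expected the forming C2-C3 to stay an ordinary partial bond. The forecaster judged that a trans internal double bond gained at the expense of a terminal one should make the step downhill. It reasoned that this should shift nothing dramatically, and that the transition state should sit roughly midway along the path.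

Energies enter now: here the level is B3LYP-D3(BJ)/def2-SVP in the gas phase, energies are told in electronic energy and a barrier is measured from the minimum at the reactant end of the path, save where something else is named. The calculation locates a saddle point with a single imaginary frequency of 505i cm-1. Passing it costs a barrier of 36.9 kcal/mol at B3LYP-D3(BJ)/def2-SVP in the gas phase, in electronic energy, above the minimum at the reactant end of the path. The blind forecast of 38.0 kcal/mol for the barrier in electronic energy above the minimum at the reactant end of the path at B3LYP-D3(BJ)/def2-SVP in the gas phase proved 1.1 kcal/mol too high, which counts as a hit.

At the new bond, the optimised structure has C2-C3 measuring 2.19 Å at the transition state, set against C2-C3 measuring 1.55 Å at the product end of the path. The blind forecast of 2.15 Å for C2-C3 at the transition state proved 0.04 Å too short, which counts as a hit. The bond being broken shows C7-C1 measuring 2.18 Å, set against C7-C1 measuring 1.55 Å at the reactant end of the path. The blind forecast of 2.30 Å for C7-C1 at the transition state proved 0.12 Å too long, which counts as a hit. Side by side, C2-C3 at the transition state, 2.19 Å, and C7-C1, 2.18 Å, are about the same.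

The electronic picture comes from two further quantities: charges are IAO charges and bond orders are Wiberg bond orders in the IAO basis. The reacting atoms form a ring of six atoms in a boat. The two partial bonds of that ring show C2-C3 with a bond order of 0.41 at the transition state and C7-C1 with a bond order of 0.41. The two ring bonds drawn single in the reactant show C6-C7 with a bond order of 1.43 and C1-C9 with a bond order of 1.42. The two drawn double there show C2-C6 with a bond order of 1.48 and C9-C3 with a bond order of 1.43.

Around the new bond, the calculation sets a charge of -0.29 e on C2 at the reactant end of the path beside a charge of -0.26 e on C2 at the transition state. The other end of that bond has a charge of -0.37 e on C3 at the reactant end of the path and a charge of -0.32 e on C3 at the transition state. Across the bond being broken, the pairs are a charge of -0.08 e on C7 at the reactant end of the path with a charge of -0.09 e on C7 at the transition state, and then a charge of -0.26 e on C1 at the reactant end of the path with a charge of -0.32 e on C1 at the transition state.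

The course of the step remains. Along the path the bonds change in one stage. Of the stretching of the two forming and breaking bonds in the imaginary mode, C2-C3 makes up 53%; of the stretching of the two forming and breaking bonds in the imaginary mode, C7-C1 makes up 47%. In the bond orders, C2-C3 stands at 41% of its change in bond order at the transition state, and C7-C1 stands at 58% of its change in bond order. Counting both, on average the two forming and breaking bonds stand at 49% of their change in bond order. The blind forecast that the transition state would be central holds: the saddle point is central.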